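`CC(C)/[CH:9]=[S+:6]/[O-:2].CC(=O)OCC[C:8]#[CH:5]>>CC(=O)OCC[C:8]1=[CH:5][C@H:9](C(C)C)[S:6][O:2]1`

`CC(C)/[CH:9]=[S+:6]/[O-:2].c1coc(C[C:8]#[CH:5])n1>>CC(C)[C@H:9]1[S:6][O:2][C:8](Cc2ncco2)=[CH:5]1`

Read from left to right, both reactions drawn here are of one class: each is a 1,3-dipolar cycloaddition of a sulfine (a thiocarbonyl oxide) to an alkyne.

The two structures differ at a single point: the acetoxymethyl member carries an acetoxymethyl group where the oxazol-2-yl member carries an oxazol-2-yl group. The sulfine is the same molecule in both reactions: C9 bears one hydrogen and an isopropyl group and is joined to S6, which bears O2. Each alkyne is terminal, with the hydrogen on C5 and a methylene carbon on C8. The changed group stands on that methylene carbon, which separates it from C8 by one atom. The acetoxymethyl group is a methylene carbon bonded to the oxygen of an acetate ester; the oxazol-2-yl group is a five-membered ring holding oxygen and nitrogen, attached through the carbon between them.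

In both reactions, C9-C5 forms and O2-C8 forms. No bond breaks as drawn: C9-S6 drops to a single bond, and the triple bond C5-C8 becomes a double bond. The formal charges on S6 and O2 disappear. Each product is a five-membered ring with one carbon-carbon double bond. Its ring atoms run C8, C5, C9, S6, O2 and back to C8, with the isopropyl group on C9 and the chain bearing the changed group on C8.

The zero of both barriers is the separated molecules; all barriers here are electronic energies in the gas phase; gaps of 1.0 kcal/mol or less are left uncalled; the energies at both levels rest on the geometries optimised at B3LYP-D3(BJ)/def2-SVP.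

The barriers at B3LYP-D3(BJ)/def2-SVP are 7.0 kcal/mol for the acetoxymethyl member and 9.2 kcal/mol for the oxazol-2-yl member; the gap is 2.2 kcal/mol, and the lower barrier is the acetoxymethyl member's.

At B3LYP-D3(BJ)/def2-TZVP one finds a barrier of 17.4 kcal/mol for the acetoxymethyl member and of 17.9 kcal/mol for the oxazol-2-yl member: the two lie 0.5 kcal/mol apart, too close to call.

The change from B3LYP-D3(BJ)/def2-SVP to B3LYP-D3(BJ)/def2-TZVP moves the acetoxymethyl member's barrier by +10.4 kcal/mol and the oxazol-2-yl member's by +8.7 kcal/mol; taken as the oxazol-2-yl member's barrier less the acetoxymethyl member's, the gap is +2.2 kcal/mol at B3LYP-D3(BJ)/def2-SVP and +0.5 kcal/mol at B3LYP-D3(BJ)/def2-TZVP, a move of 1.7 kcal/mol.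

For the 562 pairs counted in this class, which 457 reactions make up, a gap moves by 0.6 kcal/mol in the median where a barrier moves by 8.1 kcal/mol (sizes alone), and by 1.0 kcal/mol or less in eight pairs of ten; of the 276 pairs whose gap is called at B3LYP-D3(BJ)/def2-SVP, the order is kept at B3LYP-D3(BJ)/def2-TZVP by 217, turned round by none and too close to call for 59; this pair is one of those counted.

Should a further pair of this class come up, the gap at B3LYP-D3(BJ)/def2-SVP stands for the gap at B3LYP-D3(BJ)/def2-TZVP, give or take 1.0 kcal/mol in eight cases of ten; a barrier by itself moves by 8.1 kcal/mol in the median, at least twice as far as a gap (0.6 kcal/mol); these numbers are on the change of level alone, not on how true either level is.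

For this pair the gap's move is 1.7 kcal/mol: beyond the 1.0 kcal/mol of eight in ten; the pair's order, called at B3LYP-D3(BJ)/def2-SVP, comes too close to call at B3LYP-D3(BJ)/def2-TZVP.

How often such an estimate holds was counted on some computed cases of the class; for further cases it may hold less often.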